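In `COC(=O)[CH:9]=[N+:5]=[N-:2].c1coc([C:1]#[N:4])n1>>COC(=O)[C@@H:9]1[N:5]=[N:2][N:4]=[C:1]1c1ncco1`, what sits at the reacting atoms can be read off the drawing: a methyl ester group stands on C9 of the diazo compound, and an oxazole ring stands on C1 of the nitrile. As drawn, from left to right, this step is a 1,3-dipolar cycloaddition of a diazo compound to a nitrile.

The diazo compound, `COC(=O)[CH:9]=[N+:5]=[N-:2]`, offers a chain of three reacting atoms: C9, N5 and the terminal N2. C9 bears one hydrogen and the carbonyl carbon of the ester group. N5 carries the formal positive charge and N2 the formal negative charge, and a double bond joins each neighbouring pair along the chain. The nitrile, `[N:4]#[C:1]c1ncco1`, offers two reacting atoms, C1 and N4, joined by a triple bond. Its oxazole ring has five atoms, three carbons, one oxygen and one nitrogen, and C1 is attached to the ring carbon that stands between the ring oxygen and the ring nitrogen. N4 bears no substituent.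

Two bonds form. C9-C1 joins the diazo carbon to the nitrile carbon, and N2-N4 joins the terminal nitrogen of the diazo compound to the nitrile nitrogen. In the same step C9-N5 drops to a single bond, and C1-N4 drops from a triple bond to a double bond.

What is new in the product is a ring of five atoms, closed through C9-C1 and N2-N4 and drawn without formal charges. C9 is now a stereocentre that bears its hydrogen and the ester group, and C1 bears the oxazole ring.

On geometries from B3LYP-D3(BJ)/def2-SVP throughout: electronic energies in the gas phase, with barriers from the separated molecules. From B3LYP-D3(BJ)/def2-SVP to ωB97M-V/def2-TZVP this step's barrier goes from 17.7 kcal/mol to 20.9 kcal/mol: by +3.2 kcal/mol. The 44 steps of its class computed alike show +3.5 kcal/mol in the median for that change, eight of ten between +2.9 kcal/mol and +6.3 kcal/mol: this step lies inside that span. A next step of this class computed alike: its barrier at B3LYP-D3(BJ)/def2-SVP plus the class's median, give or take 2.8 kcal/mol, is what to expect at ωB97M-V/def2-TZVP: it held in eight of ten or more of these steps. For this step the sum is 21.2 kcal/mol and the barrier at ωB97M-V/def2-TZVP 20.9 kcal/mol: 0.3 kcal/mol apart, within the allowance; without the median added the miss is 3.2 kcal/mol; this step is itself among the 44 steps counted.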